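Student: When someone quotes the barrier of this cycloaddition, which number do they mean?

Tutor: Start with the structures. The diene is `Cl[C:8]1=[CH:6][CH:5]=[CH:7]C1`, a five-membered ring in which C8 carries a chlorine and C7 carries only a hydrogen. Its partner is `O=C[C:1](Br)=[CH2:9]`, where C1 bears both a bromine and a formyl group and C9 is a plain methylene end. In the product `O=C[C@@:1]1(Br)[C@@:8]2(Cl)C[C@H:7]([CH:5]=[CH:6]2)[CH2:9]1`, C8-C1 forms and C7-C9 forms. C8-C6, C5-C7 and C1-C9 each drop to a single bond, and C6-C5 rises to a double bond. At the saddle point the reacting atoms make a ring of six atoms, in the exo arrangement, with the formyl group s-cis to the C1-C9 double bond.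

From the structures alone, the forecaster reasoned that the formyl group and the bromine should make the alkene a willing partner for a diene already locked in its reactive shape. It reasoned that the exo, s-cis arrangement would cost a small penalty. The forecaster thought that the halogens and the formyl group on C8 and C1 would press on one another as that bond closes, and that this should push the barrier up. For the reaction energy, the forecaster argued that turning two pi bonds into two sigma bonds should release energy, and that the neighbouring halogenated quaternary centres and the lost conjugation with the carbonyl group would trim the release.

Now a convention: unless something else is named, an energy here is an electronic energy at ωB97M-V/def2-TZVP on geometries from B3LYP-D3(BJ)/def2-SVP in the gas phase, and a barrier is counted from the separated molecules. For this saddle point the calculation finds an 11.3 kcal/mol barrier in electronic energy above the separated molecules at ωB97M-V/def2-TZVP//B3LYP-D3(BJ)/def2-SVP in the gas phase. The blind forecast of 19.0 kcal/mol for the barrier in electronic energy above the separated molecules at ωB97M-V/def2-TZVP//B3LYP-D3(BJ)/def2-SVP in the gas phase was 7.7 kcal/mol too high. On the overall energy change, the blind forecast of -31.0 kcal/mol for the reaction energy in electronic energy between the separate, relaxed molecules of the two sides at ωB97M-V/def2-TZVP//B3LYP-D3(BJ)/def2-SVP in the gas phase was 0.8 kcal/mol too high, which counts as a hit.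

The same saddle point can be quoted in other kinds of energy. With vibrations in their ground state one gets a 13.0 kcal/mol barrier in electronic energy with zero-point energy above the separated molecules at ωB97M-V/def2-TZVP//B3LYP-D3(BJ)/def2-SVP in the gas phase. Thermal terms lead to a 12.5 kcal/mol barrier in enthalpy above the separated molecules at ωB97M-V/def2-TZVP//B3LYP-D3(BJ)/def2-SVP in the gas phase. Next comes a 26.4 kcal/mol barrier in free energy (harmonic, 1 atm) above the separated molecules at ωB97M-V/def2-TZVP//B3LYP-D3(BJ)/def2-SVP in the gas phase. The treatment of low modes after Grimme places each vibration's entropy between that of a harmonic oscillator and that of a free rotor, closer to the rotor the softer the vibration, while zero-point energy and enthalpy stay harmonic. With it the computed value is a 27.0 kcal/mol barrier in free energy (low modes after Grimme, 1 atm) above the separated molecules at ωB97M-V/def2-TZVP//B3LYP-D3(BJ)/def2-SVP in the gas phase. Changing the standard state as well yields a 25.1 kcal/mol barrier in free energy (low modes after Grimme, 1 M) above the separated molecules at ωB97M-V/def2-TZVP//B3LYP-D3(BJ)/def2-SVP in the gas phase.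

Then the level of theory: keeping the structures of the saddle point and of the minima on both sides as B3LYP-D3(BJ)/def2-SVP gave them, the barrier in electronic energy above the separated molecules in the gas phase is 3.0 kcal/mol at B3LYP-D3(BJ)/def2-SVP, 7.4 kcal/mol at B3LYP-D3(BJ)/def2-TZVP, 8.0 kcal/mol at ωB97X-D/def2-SVP and 11.3 kcal/mol at ωB97M-V/def2-TZVP. Solvent models come at the end of the tour. Going from the gas phase to the SMD (solvation model based on density) continuum model of toluene at B3LYP-D3(BJ)/def2-SVP, in electronic energy, raises the barrier, counted from the separated molecules, by 1.2 kcal/mol. Going from the gas phase to the SMD (solvation model based on density) continuum model of acetonitrile at B3LYP-D3(BJ)/def2-SVP, in electronic energy, raises the barrier, counted from the separated molecules, by 1.4 kcal/mol.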